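The bonds to be made and the bonds to be cut back carry their atom labels in this reaction: `CC(=O)[C:9](C)=[N+:5]=[N-:3].FC(F)(F)[C:7]#[CH:6]>>CC(=O)[C@:9]1(C)[N:5]=[N:3][CH:6]=[C:7]1C(F)(F)F`. As drawn, from left to right, this step is a 1,3-dipolar cycloaddition of a diazo compound to an alkyne.

Two bonds have to be made, C9-C7 and N3-C6. The diazo compound `CC(=O)[C:9](C)=[N+:5]=[N-:3]` brings one end of each. Its carbon C9 bears a methyl group and an acetyl group, and a double bond joins it to N5. N5 carries the positive formal charge, and N3, at the end of the chain, carries the negative one. The alkyne `FC(F)(F)[C:7]#[CH:6]` brings the other two ends. C7 bears the trifluoromethyl group, C6 bears a single hydrogen, and a triple bond links the two carbons. The new bond C9-C7 joins the carbon with the methyl and acetyl groups to the alkyne carbon with the trifluoromethyl group. The new bond N3-C6 joins the end nitrogen to the alkyne carbon with the hydrogen. C9-N5 drops to a single bond, and C7-C6 drops to a double bond. N5-N3 is drawn double on both sides of the arrow, and N5 keeps C9 and N3 as its two neighbours. The acetyl, methyl and trifluoromethyl groups stand outside the bonds that change, and each stays on the atom that bore it. The product `CC(=O)[C@:9]1(C)[N:5]=[N:3][CH:6]=[C:7]1C(F)(F)F` has a new five-membered ring, closed by C9-C7 and N3-C6, and it carries neither formal charge. C9 is now a stereocentre with four different neighbours, drawn with one configuration.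

Barriers from the separated molecules, in electronic energy, in the gas phase, on geometries optimised at B3LYP-D3(BJ)/def2-SVP. This step's barrier is 9.0 kcal/mol at B3LYP-D3(BJ)/def2-SVP and 13.3 kcal/mol at ωB97M-V/def2-TZVP: it moves by +4.3 kcal/mol. Among the 226 steps of its class computed alike the median move is +3.7 kcal/mol; between +2.8 kcal/mol and +6.4 kcal/mol lie eight of ten: this step lies inside that span. For a next step of this class computed alike: add the class's median to the barrier at B3LYP-D3(BJ)/def2-SVP and allow for 2.7 kcal/mol: so near the sum came to the barrier at ωB97M-V/def2-TZVP in eight of ten or more of these steps. This step's own sum, 12.7 kcal/mol, misses its barrier at ωB97M-V/def2-TZVP by 0.6 kcal/mol: within the allowance.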